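Which bonds have to be made and broken in `C/[N:9]=[N+:1](\C)[N-:6]C(=O)C(F)(F)F.C[Se][CH:3]=[CH2:2]>>C[Se][C@H:3]1[N:6](C(=O)C(F)(F)F)[N:1](C)[N:9](C)[CH2:2]1`?

As drawn, from left to right, this step is a 1,3-dipolar cycloaddition of an azimine to an alkene.

Two bonds form: N9-C2 and N6-C3. No bond breaks outright. N9-N1 drops to a single bond, and C2-C3 drops to a single bond.

What is the azimine `C/[N:9]=[N+:1](\C)[N-:6]C(=O)C(F)(F)F`? It is an open chain of three nitrogen atoms. N9 stands at one end, carries a methyl group and is joined by a double bond to the middle nitrogen, N1. N1 carries a second methyl group and the formal positive charge. N6 stands at the other end, carries the formal negative charge and is bonded to the carbonyl carbon of a trifluoroacetyl group.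

What is the alkene `[CH2:2]=[CH:3][Se]C`? Its two carbon atoms differ. C2 is a methylene end with two hydrogens. C3 bears one hydrogen and a selenium atom, and that selenium carries a methyl group.

Which end of the azimine meets which end of the alkene? The nitrogen with the methyl group, N9, is joined to the methylene end, C2. The nitrogen with the trifluoroacetyl group, N6, is joined to the carbon with the selenium, C3.

What is new in `C[Se][C@@H:3]1[CH2:2][N:9](C)[N:1](C)[N:6]1C(=O)C(F)(F)F`? It holds a five-membered ring of three nitrogen atoms in a row and two carbon atoms, closed by the two new bonds. Every bond of this ring is drawn single, and the formal charges of the azimine are gone. C3 now bears N6, C2, its hydrogen and the selenium group.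

Gas phase, electronic energies, barriers from the separated molecules; the geometries come from B3LYP-D3(BJ)/def2-SVP. From M06-2X/def2-TZVP to ωB97M-V/def2-TZVP this step's barrier goes from 11.1 kcal/mol to 9.6 kcal/mol: by -1.5 kcal/mol. For that change the class's median is -0.6 kcal/mol over 154 steps computed alike; eight of ten lie between -1.4 kcal/mol and +0.2 kcal/mol; this step lies under the lower end of that span. For a next step of this class computed alike: add the class's median to the barrier at M06-2X/def2-TZVP and allow for 0.8 kcal/mol: so near the sum came to the barrier at ωB97M-V/def2-TZVP in eight of ten or more of these steps. For this step the sum did not come within the allowance: 10.5 kcal/mol, 0.9 kcal/mol from its barrier at ωB97M-V/def2-TZVP.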